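`N/[C:6](=[N:7]\O)[CH:8]=[O:3]`

The bonds that change in this step lie in a ring of four reacting atoms at the saddle point: O3, C8, C6 and N7. The step is `N/[C:6](=[N:7]\O)[CH:8]=[O:3]>>N[c:6]1[n:7](O)[o:3][cH:8]1`. In the reactant `N/[C:6]([CH:8]=[O:3])=[N:7]\O` the aldehyde carbon C8 is joined to C6, which bears the amino group and is doubly bonded to N7, and N7 in turn carries the hydroxyl group. O3 and N7 are the two ends of this chain of four atoms, and in the reactant as drawn they share no bond. In the product `N[c:6]1[cH:8][o:3][n:7]1O` they do. The one bond that is new in the drawn structures is N7-O3, which forms and thereby closes the chain to a four-membered ring. The hydroxyl group stays on N7 and the amino group stays on C6 throughout, and no bond of the reactant is broken outright.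

The saddle point and the minima on both sides of it were optimised at B3LYP-D3(BJ)/def2-SVP in the gas phase, and each of the other levels considered here is a single point on those geometries. What remains open is a matter of numbers. How high is the barrier to closing this ring at the level of the geometries? What do the three other levels give for it? What does each give for the reaction energy? How much does the barrier move when the level is changed?

A convention is needed before any energy is quoted: unless something else is named, an energy here is an electronic energy at B3LYP-D3(BJ)/def2-SVP in the gas phase, and a barrier is counted from the minimum at the reactant end of the path. For the ring closure the calculation gives a barrier of 71.8 kcal/mol in electronic energy above the minimum at the reactant end of the path at B3LYP-D3(BJ)/def2-SVP in the gas phase. Leaving out the dispersion correction, the calculation gives a barrier of 71.6 kcal/mol in electronic energy above the minimum at the reactant end of the path at B3LYP/def2-SVP//B3LYP-D3(BJ)/def2-SVP in the gas phase. The next single point yields a barrier of 74.2 kcal/mol in electronic energy above the minimum at the reactant end of the path at M06-2X/def2-TZVP//B3LYP-D3(BJ)/def2-SVP in the gas phase. The last of the four levels yields a barrier of 71.6 kcal/mol in electronic energy above the minimum at the reactant end of the path at ωB97M-V/def2-TZVP//B3LYP-D3(BJ)/def2-SVP in the gas phase.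

The reaction energies are taken in the same order of levels. The calculation gives a 67.5 kcal/mol reaction energy in electronic energy between the minima at the two ends of the path at B3LYP-D3(BJ)/def2-SVP in the gas phase. It is followed by a 67.1 kcal/mol reaction energy in electronic energy between the minima at the two ends of the path at B3LYP/def2-SVP//B3LYP-D3(BJ)/def2-SVP in the gas phase. The third level gives a 63.7 kcal/mol reaction energy in electronic energy between the minima at the two ends of the path at M06-2X/def2-TZVP//B3LYP-D3(BJ)/def2-SVP in the gas phase, and the fourth gives a 62.8 kcal/mol reaction energy in electronic energy between the minima at the two ends of the path at ωB97M-V/def2-TZVP//B3LYP-D3(BJ)/def2-SVP in the gas phase.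

There remain the shifts of the barrier against the level of the geometries, for this one saddle point only. According to the calculation, in electronic energy in the gas phase, the change from B3LYP-D3(BJ)/def2-SVP to B3LYP/def2-SVP//B3LYP-D3(BJ)/def2-SVP moves the barrier, counted from the minimum at the reactant end of the path, by 0.2 kcal/mol, which counts as about the same. For the next level, in electronic energy in the gas phase, the change from B3LYP-D3(BJ)/def2-SVP to M06-2X/def2-TZVP//B3LYP-D3(BJ)/def2-SVP raises the barrier, counted from the minimum at the reactant end of the path, by 2.4 kcal/mol. Finally, in electronic energy in the gas phase, the change from B3LYP-D3(BJ)/def2-SVP to ωB97M-V/def2-TZVP//B3LYP-D3(BJ)/def2-SVP moves the barrier, counted from the minimum at the reactant end of the path, by 0.2 kcal/mol, which counts as about the same.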